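What happens in the step `O=C1CC[N+:3](=[CH2:6])[N-:2]1.COC(=O)C[N:7]=[CH2:1]>>COC(=O)C[N:7]1[CH2:6][N:3]2CCC(=O)[N:2]2[CH2:1]1`, in which partner A is `[CH2:6]=[N+:3]1CCC(=O)[N-:2]1`, which bears N2, N3 and C6, and partner B is `[CH2:1]=[N:7]CC(=O)OC`, which bears C1 and N7, from the bonds that change to the height of the barrier?

The frontier orbitals come first: partner A has the HOMO of partner A at -6.2 eV at B3LYP-D3(BJ)/def2-SVP and the LUMO of partner A at -1.7 eV at B3LYP-D3(BJ)/def2-SVP. Partner B has the HOMO of partner B at -7.2 eV at B3LYP-D3(BJ)/def2-SVP and the LUMO of partner B at -0.7 eV at B3LYP-D3(BJ)/def2-SVP. Which pairing of filled and empty orbital is the narrower, and which partner gives electrons? The gap from the HOMO of partner A to the LUMO of partner B at B3LYP-D3(BJ)/def2-SVP, 5.6 eV, and the gap from the HOMO of partner B to the LUMO of partner A at B3LYP-D3(BJ)/def2-SVP, 5.5 eV, are about the same.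

As drawn, from left to right, this step is a 1,3-dipolar cycloaddition of an azomethine imine to an imine.

Now the structures. Partner A is a five-membered ring in which N3 carries the positive charge and the methylene end C6, while N2 carries the negative charge and stands next to the ring carbonyl group. In partner B, N7 is doubly bonded to C1, and one methylene group links N7 to the ester group. Two bonds form: C6-N7 and N2-C1. C6-N3 drops to a single bond, and N7-C1 drops to a single bond. The product holds two fused five-membered rings, which share the bond between N2 and N3.

How long are the new bonds at the saddle point, and how far have they come? The optimised structure, of exo shape, has a single imaginary frequency of 428i cm-1. It shows C6-N7 at 1.96 Å and N2-C1 at 2.15 Å at the transition state. By bond order is meant the Wiberg bond order in the IAO basis, by charge the IAO charge, at B3LYP-D3(BJ)/def2-SVP. The two new bonds carry a bond order of 0.48 for C6-N7 at the transition state and a bond order of 0.35 for N2-C1. The two drawn double bonds stand at a bond order of 1.35 for C6-N3 and a bond order of 1.53 for N7-C1. C6-N7 has made 47% of its change in bond order, and N2-C1 has made 36% of its change in bond order. On average the two forming bonds stand at 42% of their change in bond order.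

Where on the path does this structure lie, and how many stages does the path have? In the calculation, this is a central transition state. Also, the path runs in one stage, with a synchronicity of 0.87 at the transition state.

The energies remain. Unless something else is named, barriers are counted from the complex of the two partners and given in electronic energy, in the gas phase, at ωB97X-D/def2-TZVP//B3LYP-D3(BJ)/def2-SVP. What does it cost to bend each partner into shape? The electronic distortion energy of partner A at B3LYP-D3(BJ)/def2-SVP in the gas phase, 19.6 kcal/mol, is larger than that of partner B, 8.4 kcal/mol. Between the bent partners the calculation finds an electronic interaction energy of -26.2 kcal/mol between the two distorted partners at the transition state at B3LYP-D3(BJ)/def2-SVP in the gas phase.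

How high is the climb? The step has a barrier that comes to 19.6 kcal/mol in electronic energy above the complex of the two partners at ωB97X-D/def2-TZVP//B3LYP-D3(BJ)/def2-SVP in the gas phase. Where does it end? It ends with a reaction energy of -25.4 kcal/mol in electronic energy between the minima at the two ends of the path at ωB97X-D/def2-TZVP//B3LYP-D3(BJ)/def2-SVP in the gas phase.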